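The forecaster could see the structures, the bonds that change, the level and the medium. It could see no energy, no length and no bond order from the calculation. The reaction as drawn is `FC(F)(F)[C:6]#[N+:1][O-:9].COB(OC)[C:2]#[CH:4]>>COB(OC)[c:2]1[c:6](C(F)(F)F)[n:1][o:9][cH:4]1`.

Two new bonds form, C6-C2 and O9-C4, and a five-membered ring closes. In the drawn product the ring runs from C2 to C6, on to N1 and O9, then to C4 and back to C2. C6 carries the trifluoromethyl group. C2 carries the boron atom with its two methoxy groups, and C4 carries the hydrogen of the alkyne. In the starting molecule N1 bears the formal positive charge and O9 the formal negative one. As drawn, from left to right, this step is a 1,3-dipolar cycloaddition of a nitrile oxide to an alkyne. Partner A is `[O-:9][N+:1]#[C:6]C(F)(F)F`, which bears N1, C6 and O9, and partner B is `[CH:4]#[C:2]B(OC)OC`, which bears C2 and C4.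

What might the structures alone suggest? The forecaster reasoned that the trifluoromethyl group would pull electron density out of partner A and lower its empty orbitals. It expected the filled pi orbital of partner B to donate into partner A. The forecaster thought that the empty orbital on boron would polarise the alkyne, with C2 as the richer carbon and C4 as the more electrophilic one. The forecaster concluded that electrophilic C6 should pair with C2 and nucleophilic O9 with C4. Those electronic demands should reinforce each other. The forecaster reasoned that two activated partners should meet easily. It expected an early transition state, with both forming bonds still long and the alkyne only slightly bent. The forecaster guessed one figure for the barrier and one distance for each forming bond.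

How long are the forming bonds at the saddle point? Take the new carbon-carbon bond: the optimised structure has C6-C2 measuring 2.26 Å at the transition state. The forecast of 2.20 Å for C6-C2 came out 0.06 Å too short, which counts as a hit. The oxygen side of that structure shows O9-C4 measuring 2.31 Å, and the forecast of 2.40 Å for O9-C4 came out 0.09 Å too long, which counts as a hit. The product ring holds C6-C2 measuring 1.44 Å at the product end of the path and O9-C4 measuring 1.34 Å.

Next come the bond orders, and the bond orders are of Wiberg's kind, in the IAO basis, at B3LYP-D3(BJ)/def2-SVP. Along the path the bonds change in one stage. How far have the bonds come at the saddle point? The two new links show a C6-C2 bond order of 0.25 at the transition state and an O9-C4 bond order of 0.21. The bonds inherited from the partners stand at an N1-O9 bond order of 1.47, a C6-N1 bond order of 2.09 and a C2-C4 bond order of 2.59. In terms of progress, C6-C2 has made 20% of its change in bond order, and O9-C4 has made 18% of its change in bond order. On average the two forming bonds stand at 19% of their change in bond order. The blind forecast that the transition state would be early holds: the saddle point is early.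

The question now turns to energies. The setting, unless another is named: electronic energy, ωB97M-V/def2-TZVP//B3LYP-D3(BJ)/def2-SVP, the gas phase, with a barrier measured from the separated molecules.

What do the orbitals of the separate molecules look like? Partner A has the HOMO of partner A at -8.3 eV at B3LYP-D3(BJ)/def2-SVP and the LUMO of partner A at -1.0 eV at B3LYP-D3(BJ)/def2-SVP. Partner B has the HOMO of partner B at -7.7 eV at B3LYP-D3(BJ)/def2-SVP and the LUMO of partner B at -0.4 eV at B3LYP-D3(BJ)/def2-SVP. The gap from the HOMO of partner B to the LUMO of partner A at B3LYP-D3(BJ)/def2-SVP, 6.7 eV, is smaller than the gap from the HOMO of partner A to the LUMO of partner B at B3LYP-D3(BJ)/def2-SVP, 7.9 eV.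

What does each molecule pay to take up its shape at the saddle point? Partner A needs 17.6 kcal/mol of electronic energy to distort partner A into its transition-state shape at B3LYP-D3(BJ)/def2-SVP in the gas phase. Partner B needs 4.1 kcal/mol of electronic energy to distort partner B into its transition-state shape at B3LYP-D3(BJ)/def2-SVP in the gas phase. Once distorted, the two partners meet with an electronic interaction energy of -16.5 kcal/mol between the two distorted partners at the transition state at B3LYP-D3(BJ)/def2-SVP in the gas phase.

What separates the two ends of the path? The whole step carries a reaction energy that comes to -87.2 kcal/mol in electronic energy between the separate, relaxed molecules of the two sides at ωB97M-V/def2-TZVP//B3LYP-D3(BJ)/def2-SVP in the gas phase.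

How high is the saddle point itself? Two figures answer that. The calculation gives a barrier that comes to 5.3 kcal/mol in electronic energy above the separated molecules at B3LYP-D3(BJ)/def2-SVP in the gas phase. Beside it stands a barrier that comes to 10.3 kcal/mol in electronic energy above the separated molecules at ωB97M-V/def2-TZVP//B3LYP-D3(BJ)/def2-SVP in the gas phase. The blind forecast of 11.0 kcal/mol for the barrier in electronic energy above the separated molecules at ωB97M-V/def2-TZVP//B3LYP-D3(BJ)/def2-SVP in the gas phase came out 0.7 kcal/mol too high, which counts as a hit.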